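What can be read off the drawing before anything is claimed? The chloro member starts from `C/[CH:2]=[CH:7]/Cl`: C2 and C7 share the double bond, C2 carries a methyl group and C7 a chlorine atom. Its partner is the peroxyacid `Fc1c(F)c(F)c([C:5](=[O:1])[O:9][OH:6])c(F)c1F`, in which O6 bears H6 and is bonded to O9, while O1 sits on C5. The whole step is drawn as `C/[CH:2]=[CH:7]/Cl.Fc1c(F)c(F)c([C:5](=[O:1])[O:9][OH:6])c(F)c1F>>C[C@H:2]1[C@H:7](Cl)[O:6]1.Fc1c(F)c(F)c([C:5]([OH:1])=[O:9])c(F)c1F`. C2-O6 and C7-O6 form, O6-O9 and O6-H6 break, and H6-O1 forms. The methyl member starts from `C/[CH:2]=[CH:7]/C` and meets the same peroxyacid. The one change is the group on C7, an atom that gains a bond.

What should such a change do? The forecaster reasoned that O6 would act as the electron-poor partner and take density from the double bond. The forecaster argued that a chlorine atom would withdraw density from the double bond and that a methyl group would supply it. The forecaster concluded that the methyl member would have the lower barrier. It also guessed a definite size for the gap between the two barriers.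

The setting, unless another is named: electronic energy, ωB97M-V/def2-TZVP//B3LYP-D3(BJ)/def2-SVP, the gas phase, with a barrier measured from the separated molecules. As to the order of the two members, the blind forecast that the methyl member would have the lower barrier holds: the barrier in electronic energy above the separated molecules at ωB97M-V/def2-TZVP//B3LYP-D3(BJ)/def2-SVP in the gas phase for the chloro member, 22.1 kcal/mol, is higher than that for the methyl member, 17.0 kcal/mol. The blind forecast of 5.0 kcal/mol for the gap by which the methyl member would lie below the other, both barriers taken in electronic energy above the separated molecules at ωB97M-V/def2-TZVP//B3LYP-D3(BJ)/def2-SVP in the gas phase, came out 0.1 kcal/mol too small, which counts as a hit. Read from one member to the other, the barrier in electronic energy above the separated molecules at ωB97M-V/def2-TZVP//B3LYP-D3(BJ)/def2-SVP in the gas phase of the chloro member lies 5.1 kcal/mol above that of the methyl member.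

A pair of barriers says nothing yet about the structures behind them. What has to be known now is how each transition state is built. The bond orders are of Wiberg's kind, in the IAO basis and the charges are IAO charges, at B3LYP-D3(BJ)/def2-SVP. Where on the path do the saddle points stand? The transition state is early in both members.

The changed group stands on C7. The next bond to ask about is C7-O6, with the bonds round O6 and H6 beside it. For these, the two members are about the same in the share of its change in bond order that C7-O6 has made, the share of its change in bond order that H6-O1 has made, the share of its change in bond order that O6-H6 has made, the share of its change in bond order that O6-O9 has made, the charge on C2, the charge on O6, the charge on H6, the charge on O9 and the charge on O1, all at the transition state. What of C2-O6, on the other carbon of the double bond? The share of its change in bond order that C2-O6 has made at the transition state of the chloro member, 39%, is larger than that at the transition state of the methyl member, 28%.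

How do the bonds stand inside each member? C2-O6 and C7-O6 are about equally far along at the transition state of the methyl member, and at the transition state of the methyl member, O6-O9 is further along than O6-H6. At the transition state of the chloro member, O6-O9 is further along than C7-O6, and C2-O6 is further along than O6-H6 at the transition state of the chloro member.

What charge sits on C7, the atom that carries the change? The charge on C7 at the transition state of the methyl member, -0.04 e, is more positive than that at the transition state of the chloro member, -0.09 e. And where does the step end? The reaction energy in electronic energy between the separate, relaxed molecules of the two sides at ωB97M-V/def2-TZVP//B3LYP-D3(BJ)/def2-SVP in the gas phase for the methyl member, -53.7 kcal/mol, and that for the chloro member, -53.1 kcal/mol, are about the same.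

Does the share of change made by C2-O6 go along with the barrier in this pair?

In this pair the lower barrier in electronic energy above the separated molecules at ωB97M-V/def2-TZVP//B3LYP-D3(BJ)/def2-SVP in the gas phase goes with the smaller share of its change in bond order that C2-O6 has made at the transition state.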